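What happens in this step, `COCc1ccc([C:8]#[N+:7][S-:6])cc1.Cl[C:4]#[CH:2]>>COCc1ccc(-[c:8]2[n:7][s:6][c:4](Cl)[cH:2]2)cc1`, and how far has it got at the transition state?

Start with what is drawn around the reacting atoms. C8 carries a benzene ring with a methoxymethyl group at the position across the ring, and C8 is triple-bonded to N7. N7 bears a formal plus charge, and S6, at the end of the chain, bears a formal minus charge. On the other molecule, a triple bond joins C2 and C4; C2 carries a hydrogen and C4 carries the chlorine. Partner A is `COCc1ccc([C:8]#[N+:7][S-:6])cc1`, which bears S6, N7 and C8, and partner B is `[CH:2]#[C:4]Cl`, which bears C2 and C4. As drawn, from left to right, this step is a 1,3-dipolar cycloaddition of a nitrile sulfide to an alkyne.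

The drawing asks for two new bonds: C8-C2 forms and S6-C4 forms, so a ring of S6, N7, C8, C2 and C4 closes, five atoms in all. Before any calculation, what would one predict from these structures? The forecaster reasoned that a contact between two small atoms should build up bonding sooner than a contact to a large, diffuse sulfur. It concluded that C8-C2 should stand further along than S6-C4 at the transition state. One would also expect S6-C4 to be the longer contact there. For the barrier, the forecaster judged the dipole fairly reactive and the alkyne small and activated. It expected the electronic match to lower the barrier, while the entropic cost should raise it.

Now the transition state. The optimised structure has C8-C2 at 2.32 Å and S6-C4 at 2.75 Å at the transition state. The forecast of 2.20 Å for C8-C2 was 0.12 Å too short, which counts as a hit. The forecast of 2.50 Å for S6-C4 was 0.25 Å too short. For comparison, the path closes with C8-C2 at 1.44 Å at the product end of the path and S6-C4 at 1.74 Å.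

A word on measures: by bond order is meant the Wiberg bond order in the IAO basis, by charge the IAO charge, at B3LYP-D3(BJ)/def2-SVP. How far has each forming bond come? The calculation has a C8-C2 bond order of 0.22 at the transition state and an S6-C4 bond order of 0.21. On average the two forming bonds stand at 18% of their change in bond order, with a synchronicity of 1.00 at the transition state. The blind forecast that C8-C2 would be further along than S6-C4 at the transition state does not hold: at the transition state, C8-C2 and S6-C4 are about equally far along. In the two drawn triple bonds the computed structure has a C8-N7 bond order of 2.17 at the transition state and a C2-C4 bond order of 2.58. The transition state is early, and along the path the bonds change in one stage.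

Which partner gives electrons on the way there? Partner A has given up 0.08 e of charge at the transition state, and partner B has taken up 0.08 e of charge at the transition state. Within partner A, the sulfur end shows S6 with a charge of -0.09 e at the reactant end of the path and S6 with a charge of 0.04 e at the transition state.

That leaves the energies. The level is ωB97M-V/def2-TZVP//B3LYP-D3(BJ)/def2-SVP in the gas phase and the energies are given in free energy (low modes after Grimme, 1 M), unless something else is named; a barrier is counted from the complex of the two partners. What does it cost to bend each partner into shape? The electronic distortion energy of partner B at B3LYP-D3(BJ)/def2-SVP in the gas phase, 9.1 kcal/mol, is smaller than that of partner A, 11.8 kcal/mol. Once bent, the partners meet with an electronic interaction energy of -12.4 kcal/mol between the two distorted partners at the transition state at B3LYP-D3(BJ)/def2-SVP in the gas phase.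

How high is the climb itself? The calculation gives a barrier of 17.2 kcal/mol in free energy (low modes after Grimme, 1 M) above the complex of the two partners at ωB97M-V/def2-TZVP//B3LYP-D3(BJ)/def2-SVP in the gas phase. The blind forecast of 17.0 kcal/mol for the barrier in free energy (low modes after Grimme, 1 M) above the complex of the two partners at ωB97M-V/def2-TZVP//B3LYP-D3(BJ)/def2-SVP in the gas phase was 0.2 kcal/mol too low, which counts as a hit. The step ends with a -80.6 kcal/mol reaction energy in free energy (low modes after Grimme, 1 M) between the minima at the two ends of the path at ωB97M-V/def2-TZVP//B3LYP-D3(BJ)/def2-SVP in the gas phase.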